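`COC(=O)[C:1]1=[C:5](OC)[C@@H:3]2CC[C@H:4]1[C:7]2=[O:8]>>COC(=O)[C:1]1=[CH:4]CC[CH:3]=[C:5]1OC.[C-:7]#[O+:8]`

`CC[C:1]1=[C:5](OC)[C@H:3]2CC[C@@H:4]1[C:7]2=[O:8]>>CC[C:1]1=[CH:4]CC[CH:3]=[C:5]1OC.[C-:7]#[O+:8]`

Read from left to right, both reactions drawn here are of one class: each is a cheletropic loss of carbon monoxide from a cyclic ketone to a diene.

One group changes: the methoxycarbonyl member has a methoxycarbonyl group on C1, the ethyl member an ethyl group.

Each reactant is a bicyclic ketone. Three bridges join the bridgeheads C3 and C4. The carbonyl carbon C7, with O8 on it, is the one-atom bridge. Two methylene groups make the second bridge. The third is the double bond between C1 and C5, with C1 bonded to C4 and C5 bonded to C3; C5 has a methoxy group.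

Bonds: C3-C7 and C4-C7 break, and no new link between atoms forms. C3-C5 and C1-C4 each rise to a double bond, and C5-C1 drops to a single bond. C7-O8 is drawn double in the ketone and triple in carbon monoxide.

Position of the changed group: C1 keeps all its neighbours and loses no bond, but it sits next to C4, which loses its bond to C7.

Products: carbon monoxide and a diene, a ring of six atoms, still with the changed group on C1 and the methoxy group on C5.

The level B3LYP-D3(BJ)/def2-SVP and the gas phase hold for every barrier here; no structure is optimised anew for the other kind of energy: geometries and harmonic frequencies are those of B3LYP-D3(BJ)/def2-SVP; at 1.0 kcal/mol or less a gap counts as too close to call; the zero of both barriers is the reactant at its lowest located minimum; the zero-point-corrected energy is the electronic energy plus the zero-point energy of the harmonic vibrations. In electronic energy the barrier is 38.2 kcal/mol for the methoxycarbonyl member and 33.4 kcal/mol for the ethyl member; between the two lies a gap of 4.8 kcal/mol, the ethyl member being the lower. The methoxycarbonyl member comes to a barrier of 35.5 kcal/mol in the zero-point-corrected energy, the ethyl member to one of 31.1 kcal/mol; the ethyl member's is the lower by 4.4 kcal/mol. Going from electronic energy to the zero-point-corrected energy, the barrier of the methoxycarbonyl member moves by -2.7 kcal/mol, that of the ethyl member by -2.3 kcal/mol; the ethyl member's barrier less the methoxycarbonyl member's makes a gap of -4.8 kcal/mol before the change and of -4.4 kcal/mol after, a move of 0.4 kcal/mol. Over 320 counted pairs, made of 264 reactions of this class, the sizes of the moves have these medians: 2.6 kcal/mol for a barrier, 0.1 kcal/mol for a gap; for eight of ten gaps the move is 0.2 kcal/mol or less; among the 131 pairs with a called gap in electronic energy the order is the same in the zero-point-corrected energy for 125, the other way round for none and too close to call for 6; the count holds this pair too. Should a further pair of this class come up, carry the gap over from electronic energy to the zero-point-corrected energy unchanged and allow 0.2 kcal/mol, which covers eight cases of ten; the barriers themselves move at least twice as far: 2.6 kcal/mol in the median against 0.1 kcal/mol; none of these numbers says how accurate the harmonic treatment is. This pair's gap moves by 0.4 kcal/mol, beyond the 0.2 kcal/mol that eight of ten keep; the ethyl member has the lower barrier in electronic energy and in the zero-point-corrected energy alike: the order holds.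

How often such an estimate holds was counted on some computed cases of the class; for further cases it may hold less often.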